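Look at the bonds before anything else. In `N[c:5]1o[cH:4][c:6](O)[c:9]1O>>N[C:5]12O[CH:4]1[C:6](O)=[C:9]2O` you see one new bond, C5-C4, which forms across the ring, and that is the only bond that is made or lost outright. Which other reactions change the same bonds? Keep that question in mind, because we return to it once the case itself is clear.

Start from the reactant `N[c:5]1o[cH:4][c:6](O)[c:9]1O`. It is a five-membered ring of four carbons and one oxygen. C5 carries the amino group, C9 and C6 each carry a hydroxyl group, and C4 carries a hydrogen. Where do C5 and C4 stand? They are the two carbons bonded to the ring oxygen, one on either side of it. Join them and you get a small ring of C5, C4 and that oxygen, fused to a four-membered ring of C5, C9, C6 and C4. That is the product `N[C:5]12O[CH:4]1[C:6](O)=[C:9]2O`. The double bonds must be redrawn as well. In the drawings C5-C9 drops to a single bond, C9-C6 rises to a double bond, and C6-C4 drops to a single bond.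

How high is the climb to such a product? You need a convention before a number means anything: energies are given in electronic energy at ωB97M-V/def2-TZVP//B3LYP-D3(BJ)/def2-SVP in the gas phase, unless something else is named, and a barrier is counted from the minimum at the reactant end of the path. For this ring closure the calculation finds a barrier of 74.1 kcal/mol in electronic energy above the minimum at the reactant end of the path at ωB97M-V/def2-TZVP//B3LYP-D3(BJ)/def2-SVP in the gas phase. And where does the path end? The bicyclic product comes with a reaction energy of 55.1 kcal/mol in electronic energy between the minima at the two ends of the path at ωB97M-V/def2-TZVP//B3LYP-D3(BJ)/def2-SVP in the gas phase. As for the place of the saddle point along the path, this is a central transition state.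

Now back to the opening question. What makes a set of reactions one class with ours?

The members of the class share this much: C5-C4 forms, and C5-C9 and C9-C6 and C6-C4 change their bond order, from one reactant molecule, in the RGD1 data set, computed anew at B3LYP-D3(BJ)/def2-SVP. Nothing else is shared by rule. The numbers of the class are counted over the 39 reactions of this class from the RGD1 data set that we have computed anew, each with a path of our own that joins its two ends.

What does that set tell you about barriers? Its anchor is a median barrier of the class of 86.2 kcal/mol in electronic energy above the minimum at the reactant end of the path. Toward the upper end of the spread you find a 90th-percentile barrier of the class of 91.3 kcal/mol. For the energy between the two ends, the set has a median reaction energy of the class of 57.2 kcal/mol in electronic energy.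

Can you use the card for our molecule while pretending you had never computed it? That test has been done: the class card's estimate of 86.3 kcal/mol for the barrier in electronic energy above the minimum at the reactant end of the path at ωB97M-V/def2-TZVP//B3LYP-D3(BJ)/def2-SVP in the gas phase, made without this reaction, came out 12.2 kcal/mol too high. How good is this way of estimating across the set? The check yields a mean absolute error of 5.7 kcal/mol for the card's own estimate of the barrier in electronic energy (the median of the other members), each member left out in turn. Counted another way, for 23% of the members the left-out estimate lies within two kcal/mol of the calculated barrier.

Finally the geometry. How long is the new bond at the top of the path? Across the set you meet a median C5-C4 length of 1.86 Å at the transition states of the class, alongside a 10th-percentile C5-C4 length of 1.82 Å. Our own saddle point has a C5-C4 distance of 1.86 Å at the transition state. For the length, the class card's estimate of 1.86 Å for C5-C4 at the transition state, made without this reaction, came out exactly right.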